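Let us begin with what the forecaster had in front of it: the two drawn reactants, the drawn product, the list of bonds that change, the method and the medium. It had no energy, no length and no bond order from the calculation. We put the same drawing on the board: `CC(=O)[CH:1]=[N+:5]=[N-:9].C/[CH:6]=[CH:8]/C>>CC(=O)[C@H:1]1[N:5]=[N:9][C@H:8](C)[C@H:6]1C`. For names, partner A is `CC(=O)[CH:1]=[N+:5]=[N-:9]`, which bears C1, N5 and N9, and partner B is `C/[CH:6]=[CH:8]/C`, which bears C6 and C8.

What can we read from the drawing alone? Partner A carries an acetyl group on C1, and C1 is joined to N5, which is joined to the terminal N9. Partner B is an alkene with one methyl group on C6 and one on C8. C1-C6 forms and N9-C8 forms, so a five-membered ring closes, made of C1, N5, N9, C8 and C6.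

Now the forecast. The forecaster reasoned that the acetyl group would pull negative character away from C1 and should make that end a poorer nucleophile. It thought that the alkene, with its two methyl groups, would be somewhat rich in electrons but would have no conjugation to help it. To the forecaster the two partners were electronically mismatched, so it expected a barrier on the upper side for this kind of addition. On the geometry, the forecaster argued that the carbon end of partner A should stay the softer, more bond-forming terminus, and that bonds from nitrogen to carbon would generally be longer at such saddle points. It therefore expected a tighter contact at the carbon end than at the nitrogen end. Finally, the forecaster reasoned that the reaction should release a good deal of energy, since two sigma bonds would be bought with one pi bond and part of a cumulated system, and it expected an early transition state on that ground.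

We turn to the computed saddle point, where the reacting atoms form a ring of five atoms and the acetyl carbonyl group lies s-trans to the C1-N5 double bond, with a single imaginary frequency of 466i cm-1. We take the carbon end of the ring to begin with, and the optimised structure has C1-C6 measuring 2.27 Å at the transition state. The forecast of 2.25 Å for C1-C6 was 0.02 Å too short, which counts as a hit. At the nitrogen end we find N9-C8 measuring 2.16 Å. For that second contact, the forecast of 2.45 Å for N9-C8 was 0.29 Å too long. The guess of a tighter contact at the carbon end did not hold, since N9-C8 is shorter than C1-C6.

How far along are the two new bonds in electronic terms? A word on definitions: bond orders are Wiberg bond orders in the IAO basis and charges are IAO charges, at B3LYP-D3(BJ)/def2-SVP. With that settled, the bond order of C1-C6 at the transition state, 0.35, and that of N9-C8, 0.36, are about the same. Expressed as progress, on average the two forming bonds stand at 36% of their change in bond order at the transition state. On where the saddle point lies along the path: the blind forecast that the transition state would be early holds: the saddle point is early.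

That leaves the height of the climb, and for it we need a convention: unless something else is named, an energy here is an electronic energy at ωB97M-V/def2-TZVP on geometries from B3LYP-D3(BJ)/def2-SVP in the gas phase, and a barrier is counted from the separated molecules. The two ends of the reaction are linked by a reaction energy in electronic energy between the separate, relaxed molecules of the two sides at ωB97M-V/def2-TZVP//B3LYP-D3(BJ)/def2-SVP in the gas phase that comes to -31.4 kcal/mol. We can also ask what the climb is made of, and the decomposition says that the 25.6 kcal/mol of electronic energy to distort partner A, the 10.1 kcal/mol of electronic energy to distort partner B and the electronic interaction energy of -18.8 kcal/mol between them add up to the barrier of 16.9 kcal/mol in electronic energy above the separated molecules at B3LYP-D3(BJ)/def2-SVP in the gas phase. Several functionals were tried on the same geometries, among them a barrier of 18.6 kcal/mol in electronic energy above the separated molecules at M06-2X/6-31G(d)//B3LYP-D3(BJ)/def2-SVP in the gas phase. At our reference method the saddle point stands at a barrier of 21.1 kcal/mol in electronic energy above the separated molecules at ωB97M-V/def2-TZVP//B3LYP-D3(BJ)/def2-SVP in the gas phase. The blind forecast of 20.0 kcal/mol for the barrier in electronic energy above the separated molecules at ωB97M-V/def2-TZVP//B3LYP-D3(BJ)/def2-SVP in the gas phase was 1.1 kcal/mol too low, which counts as a hit.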